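Look first at what sits on the reacting atoms. In `C1C[N+:6]([O-:1])=[CH:3]C1` the five-membered ring holds N6, which bears the formal positive charge and carries O1 with the formal negative charge. C3 is the ring carbon next to N6, double-bonded to it, and it has one hydrogen and a methylene neighbour. In `FC(F)(F)[C:2]#[N:7]` the trifluoromethyl group stands on C2, and C2 is triple-bonded to N7. The step as drawn is `C1C[N+:6]([O-:1])=[CH:3]C1.FC(F)(F)[C:2]#[N:7]>>FC(F)(F)[C:2]1=[N:7][C@@H:3]2CCC[N:6]2[O:1]1`. As drawn, from left to right, this step is a 1,3-dipolar cycloaddition of a nitrone to a nitrile. Two bonds form, C3-N7 and O1-C2, and C3-N6 drops to a single bond while C2-N7 drops to a double bond. O1, C2, N7, C3 and N6 end up in a new five-membered ring, which shares C3 and N6 with the old one.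

How high is the climb to the saddle point of this step? Does one number describe it, or does the figure depend on where the count starts and on which kind of energy is meant?

Energies are given in electronic energy at ωB97M-V/def2-TZVP//B3LYP-D3(BJ)/def2-SVP in the gas phase, unless something else is named, and a barrier is counted from the separated molecules. On that convention the calculation gives a 1.8 kcal/mol barrier in electronic energy above the separated molecules at ωB97M-V/def2-TZVP//B3LYP-D3(BJ)/def2-SVP in the gas phase. Take the complex as the zero, and the same saddle point carries a 10.2 kcal/mol barrier in electronic energy above the complex of the two partners at ωB97M-V/def2-TZVP//B3LYP-D3(BJ)/def2-SVP in the gas phase.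

Now for the kind of energy, going back to the starting point of the separated molecules. The first correction gives a 3.4 kcal/mol barrier in electronic energy with zero-point energy above the separated molecules at ωB97M-V/def2-TZVP//B3LYP-D3(BJ)/def2-SVP in the gas phase. The enthalpy of activation is the difference in heat content between the saddle point and the starting molecules at the chosen temperature. For this saddle point the calculation has a 2.8 kcal/mol barrier in enthalpy above the separated molecules at ωB97M-V/def2-TZVP//B3LYP-D3(BJ)/def2-SVP in the gas phase. Next in the chain comes a 15.4 kcal/mol barrier in free energy (harmonic, 1 atm) above the separated molecules at ωB97M-V/def2-TZVP//B3LYP-D3(BJ)/def2-SVP in the gas phase. Going from electronic energy to free energy (harmonic, 1 atm) at B3LYP-D3(BJ)/def2-SVP in the gas phase raises the barrier, counted from the separated molecules, by 13.6 kcal/mol. A separate recipe for the vibrations of lowest frequency gives a 16.2 kcal/mol barrier in free energy (low modes after Grimme, 1 atm) above the separated molecules at ωB97M-V/def2-TZVP//B3LYP-D3(BJ)/def2-SVP in the gas phase. The standard state is the last item to change. The harmonic treatment then comes to a 13.5 kcal/mol barrier in free energy (harmonic, 1 M) above the separated molecules at ωB97M-V/def2-TZVP//B3LYP-D3(BJ)/def2-SVP in the gas phase. The recipe for the low modes comes to a 14.3 kcal/mol barrier in free energy (low modes after Grimme, 1 M) above the separated molecules at ωB97M-V/def2-TZVP//B3LYP-D3(BJ)/def2-SVP in the gas phase.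

Where does the step lead? The path ends with a -22.6 kcal/mol reaction energy in electronic energy between the minima at the two ends of the path at B3LYP-D3(BJ)/def2-SVP in the gas phase. The same path has a -26.7 kcal/mol reaction energy in electronic energy between the minima at the two ends of the path at ωB97M-V/def2-TZVP//B3LYP-D3(BJ)/def2-SVP in the gas phase.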